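Let us start with what is drawn on the board. The first molecule, `CS(=O)(=O)[N:1]=[N+:4]=[N-:8]`, is a chain of three nitrogens, N1, N4 and N8, and N1 carries a sulfonyl group with a methyl on its sulfur. N8 stands at the open end of the chain and bears no group. The second molecule, `[CH:9]#[C:2]c1ccc(Br)cc1`, has a carbon-carbon triple bond between C2 and C9. C2 carries the bromophenyl ring, while C9 carries a hydrogen. So each molecule has one reacting end with a group on it and one end without.

Two new bonds must join these molecules into a five-membered ring of three nitrogens and two carbons, and we can pair the ends in two ways. In one, written `CS(=O)(=O)[N:1]=[N+:4]=[N-:8].Brc1ccc([C:2]#[CH:9])cc1>>CS(=O)(=O)[n:1]1[n:4][n:8][c:2](-c2ccc(Br)cc2)[cH:9]1`, N1-C9 forms and N8-C2 forms: this is the substituted carbon at terminal nitrogen path, and it leads to `CS(=O)(=O)n1cc(-c2ccc(Br)cc2)nn1`. In the other, written `CS(=O)(=O)[N:1]=[N+:4]=[N-:8].Brc1ccc([C:2]#[CH:9])cc1>>CS(=O)(=O)[n:1]1[n:4][n:8][cH:9][c:2]1-c1ccc(Br)cc1`, N1-C2 forms and N8-C9 forms: this is the substituted carbon at substituted nitrogen path, and it leads to `CS(=O)(=O)[n:1]1[n:4][n:8][cH:9][c:2]1-c1ccc(Br)cc1`. There the sulfonyl group and the bromophenyl ring stand on neighbouring ring atoms, N1 and C2. On the terminal nitrogen path, C9 stands between those two atoms.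

From these structures the forecaster reasoned that the sulfonyl group would pull density out of the nitrogen chain. It reasoned that this would lower the empty orbital of the chain and that the filled orbital of the alkyne should meet it. The forecaster expected the largest lobes to lie on N8 and C9. It reasoned that joining these two atoms would also put N1 on C2. It expected a penalty from bringing the sulfonyl group and the aryl ring near each other, and it judged that penalty to be small. The forecaster expected that the substituted carbon at substituted nitrogen path would have the lower barrier.

Unless something else is named, an energy here is an electronic energy at ωB97M-V/def2-TZVP on geometries from B3LYP-D3(BJ)/def2-SVP in the gas phase, and a barrier is counted from the separated molecules. The blind forecast that the substituted carbon at substituted nitrogen path would have the lower barrier does not hold: the barrier in electronic energy above the separated molecules at ωB97M-V/def2-TZVP//B3LYP-D3(BJ)/def2-SVP in the gas phase on the substituted carbon at substituted nitrogen path, 20.3 kcal/mol, and that on the substituted carbon at terminal nitrogen path, 20.9 kcal/mol, are about the same.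

Now the gap itself, as the calculation has it. The barrier in electronic energy above the separated molecules at ωB97M-V/def2-TZVP//B3LYP-D3(BJ)/def2-SVP in the gas phase of the substituted carbon at terminal nitrogen path and that of the substituted carbon at substituted nitrogen path lie 0.6 kcal/mol apart, which counts as about the same. The substituted carbon at substituted nitrogen path and the substituted carbon at terminal nitrogen path lie too close to name a winner.

Let us walk up to the two saddle points and see what they look like. By bond order is meant the Wiberg bond order in the IAO basis, by charge the IAO charge, at B3LYP-D3(BJ)/def2-SVP. We ask first where the saddle points stand on the way from the two molecules to the ring. The transition state is early in both paths. The two paths are about the same in the mean share of their change in bond order that the two forming bonds have made and the charge on N8, all at the transition state.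

What differs is how evenly the two forming bonds share the work. Take the path with N8 on C2: N1-C9 and N8-C2 are about equally far along at the transition state of the substituted carbon at terminal nitrogen path. Setting the two paths side by side, the synchronicity at the transition state of the substituted carbon at terminal nitrogen path, 0.97, is larger than that at the transition state of the substituted carbon at substituted nitrogen path, 0.77.

The next question is where the charge stands on the nitrogen bearing the sulfonyl group, and here the charge on N1 at the transition state of the substituted carbon at terminal nitrogen path, -0.45 e, is more positive than that at the transition state of the substituted carbon at substituted nitrogen path, -0.48 e. We turn to the alkyne carbons, and the terminal nitrogen path shows -0.17 e on C9 at the transition state of the substituted carbon at terminal nitrogen path beside -0.05 e on C2. The substituted nitrogen path shows 0.02 e on C2 at the transition state of the substituted carbon at substituted nitrogen path beside -0.20 e on C9.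

The two products come next on the board: the reaction energy in electronic energy between the separate, relaxed molecules of the two sides at ωB97M-V/def2-TZVP//B3LYP-D3(BJ)/def2-SVP in the gas phase on the substituted carbon at substituted nitrogen path, -63.4 kcal/mol, is higher than that on the substituted carbon at terminal nitrogen path, -66.7 kcal/mol.

We close with the two barriers at the level that supplied the geometries: the barrier in electronic energy above the separated molecules at B3LYP-D3(BJ)/def2-SVP in the gas phase on the substituted carbon at substituted nitrogen path, 12.3 kcal/mol, is lower than that on the substituted carbon at terminal nitrogen path, 14.9 kcal/mol.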